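Student: In `C[C:7](=O)[NH:2]/[C:1](O)=[CH:4]\C>>[H]/[N:2]=[C:1](\O)[CH:4](C)[C:7](C)=O`, where along the path do the bonds at the acetyl carbon change, and how high is the climb?

Tutor: Start with what the drawing shows. In the reactant `C/[CH:4]=[C:1](/O)[NH:2][C:7](C)=O` the nitrogen N2 carries a hydrogen and sits between two carbons. One is C7, the carbonyl carbon of an acetyl group, which bears a methyl group and a doubly bonded oxygen. The other is C1, which bears a hydroxyl group and is doubly bonded to C4. C4 in turn carries a hydrogen and a methyl group. In the product `[H]/[N:2]=[C:1](\O)[CH:4](C)[C:7](C)=O` the acetyl group stands on C4, and N2 keeps only its hydrogen and C1.

The changes can be read off directly. C7-C4 forms. N2-C7 breaks. N2-C1 rises to a double bond, and C1-C4 drops to a single bond. The reacting atoms N2, C1, C4 and C7 close a ring of four atoms at the transition state.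

A forecaster who saw only the structures reasoned as follows. The forecaster thought that the hydroxyl group on C1 and the lone pair on N2 would push electron density onto C4. It reasoned that C7 would take up an attack by C4, with the acetyl oxygen expected to accept the charge. It therefore expected C7-C4 to close before N2-C7 gives way, and it expected a single transition state whose path would run in two stages. The forecaster judged that the gain from the new ketone and the cost of the imidic acid would nearly cancel, so that the transition state should lie in the middle of the path. The forecaster argued that the small ring and the weak driving force should make the barrier a costly one.

Now to the calculation, with two conventions to settle. On energies: unless something else is named, an energy here is an electronic energy at B3LYP-D3(BJ)/def2-SVP in the gas phase, and a barrier is counted from the minimum at the reactant end of the path. On bonds: by bond order is meant the Wiberg bond order in the IAO basis.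

Look at the two bonds on C7 in the middle of the stretch. There, 50% into the stretch of the path in which the bonds change, the electronic energy at B3LYP-D3(BJ)/def2-SVP in the gas phase stands at 56.1 kcal/mol above the minimum at the reactant end of the path; C7-C4 is 2.37 Å long (bond order 0.15), N2-C7 is 1.52 Å long (0.85).

Next, watch the same two distances beyond the top of the profile. In the calculation, 76% into that stretch the energy stands at 54.3 kcal/mol; C7-C4 is 1.88 Å long (bond order 0.70), N2-C7 is 1.87 Å long (0.36).

What is the top itself? The path passes over a barrier in electronic energy above the minimum at the reactant end of the path at B3LYP-D3(BJ)/def2-SVP in the gas phase that comes to 64.1 kcal/mol. A single-point energy on the same geometries yields a barrier in electronic energy above the minimum at the reactant end of the path at ωB97M-V/def2-TZVP//B3LYP-D3(BJ)/def2-SVP in the gas phase that comes to 62.7 kcal/mol. On the height, the blind forecast of 38.0 kcal/mol for the barrier in electronic energy above the minimum at the reactant end of the path at B3LYP-D3(BJ)/def2-SVP in the gas phase lies 26.1 kcal/mol under the calculated value.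

Then the question of sequence at C7. The blind forecast that C7-C4 would change before N2-C7 along the path does not hold: along the path N2-C7 and C7-C4 change together.

How is the path divided up? As for its shape, the forecast that the path would run in two stages does not hold: along the path the bonds change in one stage.

Where does the saddle point sit? Regarding its position, the forecast that the transition state would be central holds: judged by how far the bond changes have come, the transition state is central.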